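Seeing `Clc1ccc([N:1]=[N+:8]=[N-:3])cc1.CO[C:2]#[CH:7]>>CO[c:2]1[n:1](-c2ccc(Cl)cc2)[n:8][n:3][cH:7]1`, the forecaster thought of the methoxy group on the triple bond.

The step drawn here, read from left to right, is a 1,3-dipolar cycloaddition of an azide to an alkyne.

Partner A is `[N-:3]=[N+:8]=[N:1]c1ccc(Cl)cc1`, which bears N1, N3 and N8, and partner B is `[CH:7]#[C:2]OC`, which bears C2 and C7. In the drawing, N1 bears the chlorinated aryl ring, C2 carries the methoxy group and C7 carries a hydrogen. N1-C2 and N3-C7 form, and the ring drawn on the right has five atoms.

Which forming bond should get further? The forecaster reasoned that the methoxy group would push electron density onto C7 and leave C2 comparatively poor. The forecaster judged N3 to be the more electrophilic end of the azide and N1 the more nucleophilic one. The pairing of N3 with C7 and N1 with C2 was thought to be electronically favorable. From that pairing the forecaster expected the two bonds to form unequally. N3-C7 should advance further at the transition state and N1-C2 should lag, which would leave N3-C7 the shorter of the two.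

What should the climb be like? The forecaster reasoned that the azide would have to bend and the triple bond to distort before bonding paid off. The forecaster expected the chloroaryl group to lower the empty orbital of the azide slightly and the methoxy group to raise the filled orbital of the alkyne. The forecaster thought that this stronger interaction would ease the climb but not remove it.

Where on the path should the saddle point lie? With both forming bonds still long and N3-C7 partway to its final length, the forecaster concluded that the transition state would be central.

Now the calculation. The path runs in one stage.

How long are the two forming bonds at the saddle point? The optimised structure has an N1-C2 distance of 2.19 Å at the transition state. The forecast of 2.33 Å for N1-C2 turned out 0.14 Å too long, which counts as a hit. Its partner in the ring closure comes out with an N3-C7 distance of 2.20 Å. The forecast of 2.12 Å for N3-C7 turned out 0.08 Å too short, which counts as a hit. Side by side, N1-C2 at the transition state, 2.19 Å, and N3-C7, 2.20 Å, are about the same. For scale, the path ends with an N1-C2 distance of 1.37 Å at the product end of the path and an N3-C7 distance of 1.36 Å.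

How far have the bonds come in electronic terms? Bond orders are Wiberg bond orders in the IAO basis and charges are IAO charges, at B3LYP-D3(BJ)/def2-SVP. The two new contacts carry a bond order of 0.25 for N1-C2 at the transition state and a bond order of 0.29 for N3-C7. The bonds already present in the partners stand at a bond order of 1.43 for N1-N8, a bond order of 2.13 for N8-N3 and a bond order of 2.45 for C2-C7. N1-C2 has made 20% of its change in bond order, and N3-C7 has made 22% of its change in bond order. On average the two forming bonds stand at 21% of their change in bond order. N3-C7 and N1-C2 are about equally far along at the transition state, with a synchronicity of 0.97 at the transition state. The blind forecast that the transition state would be central does not hold: the saddle point is early.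

What remains is the energy, and what follows is electronic energy with zero-point energy at ωB97X-D/def2-TZVP on geometries from B3LYP-D3(BJ)/def2-SVP in the gas phase, with each barrier counted from the complex of the two partners, wherever nothing else is named. Between the two ends of the step the calculation places a reaction energy of -66.9 kcal/mol in electronic energy with zero-point energy between the minima at the two ends of the path at ωB97X-D/def2-TZVP//B3LYP-D3(BJ)/def2-SVP in the gas phase.

What does reaching the saddle point cost each molecule? The electronic distortion energy of partner A at B3LYP-D3(BJ)/def2-SVP in the gas phase, 17.6 kcal/mol, is larger than that of partner B, 8.4 kcal/mol. The 17.6 kcal/mol of electronic energy to distort partner A, the 8.4 kcal/mol of electronic energy to distort partner B and the electronic interaction energy of -13.6 kcal/mol between them add up to the barrier of 12.4 kcal/mol in electronic energy above the separated molecules at B3LYP-D3(BJ)/def2-SVP in the gas phase.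

For the height of the step itself, the calculation arrives at a barrier of 25.2 kcal/mol in electronic energy with zero-point energy above the complex of the two partners at ωB97X-D/def2-TZVP//B3LYP-D3(BJ)/def2-SVP in the gas phase. The blind forecast of 24.0 kcal/mol for the barrier in electronic energy with zero-point energy above the complex of the two partners at ωB97X-D/def2-TZVP//B3LYP-D3(BJ)/def2-SVP in the gas phase turned out 1.2 kcal/mol too low, which counts as a hit.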